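Start with the chain of three nitrogens in `CC(=O)[N-:8]/[N+:2](C)=[N:4]/C`. N8 carries the acetyl group and the formal minus charge. N2, in the middle, carries a methyl group and the formal plus charge. N4, at the other end, carries a methyl group of its own and a double bond to N2. The partner, `C1[CH:5]=[CH:7]1`, is a three-membered ring: C5 and C7 share the double bond, each bears a single hydrogen, and a methylene group closes the ring. So the two ends of the chain look different, a methyl group on N4 and an acetyl group on N8, while the two alkene carbons look alike.

Put the molecules together and N4-C5 forms at one end of the chain and N8-C7 forms at the other. N4-N2 drops to a single bond, and so does C5-C7. A five-membered ring results, fused to the three-membered ring, which stays.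

Both paths make these same bonds, so the bond list cannot tell them apart. What tells them apart is the name: one path is exo and leads to `CC(=O)[N:8]1[C@@H:7]2C[C@@H:5]2[N:4](C)[N:2]1C`, the other is endo and leads to `CC(=O)[N:8]1[C@H:7]2C[C@H:5]2[N:4](C)[N:2]1C`. The two drawings hold the same atoms in the same sequence and differ in the stereo marks at C5 and C7. They are mirror images, and each path gives both, so the hand drawn for each path is arbitrary. What barrier does each path have? And what sets the two transition states apart?

To follow the new bonds, one convention comes in here: the bond orders are of Wiberg's kind, in the IAO basis, at B3LYP-D3(BJ)/def2-SVP. Take the exo path. How far has N8-C7 come at its transition state? In the calculation, N8-C7 stands at 21% of its change in bond order at the exo transition state. Now the endo path, with the same question. Here N8-C7 stands at 27% of its change in bond order at the endo transition state, and N4-C5 and N8-C7 are about equally far along at the endo transition state.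

Now the energy. Throughout, barriers are counted from the separated molecules; unless something else is named they are given in electronic energy, in the gas phase, at ωB97M-V/def2-TZVP//B3LYP-D3(BJ)/def2-SVP. The calculation has it that from the endo path to the exo path the barrier in electronic energy above the separated molecules at ωB97M-V/def2-TZVP//B3LYP-D3(BJ)/def2-SVP in the gas phase goes down by 3.0 kcal/mol, from 6.4 kcal/mol to 3.4 kcal/mol. On that count, the exo path is favoured over the endo path, of the paths computed.

What sets the two transition states apart? One measure asks how evenly the two new bonds form. In the computed structures, the synchronicity at the exo transition state, 0.86, is smaller than that at the endo transition state, 0.97. As for what they share, the two paths are about the same in the mean share of their change in bond order that the two forming bonds have made and the share of its change in bond order that N4-C5 has made, all at the transition state. Where do the two saddle points stand on the way from the molecules to the ring? Computed, the transition state is early in both paths.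

Then the products, the two drawings from the start. For these, the reaction energy in electronic energy between the separate, relaxed molecules of the two sides at ωB97M-V/def2-TZVP//B3LYP-D3(BJ)/def2-SVP in the gas phase on the endo path, -70.9 kcal/mol, and that on the exo path, -70.9 kcal/mol, are about the same. Last comes the level used for the geometries, where the barrier in electronic energy above the separated molecules at B3LYP-D3(BJ)/def2-SVP in the gas phase on the endo path, 0.2 kcal/mol, is higher than that on the exo path, -1.9 kcal/mol.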